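The bonds that have to be made and broken are those between the labelled atoms of this reaction: `COC(=O)c1ccc([C@@H:3]2[CH:9]=[CH:4][CH2:2][O:5][S@@:1]2=O)cc1>>COC(=O)c1ccc(/[CH:3]=[CH:9]\[CH:4]=[CH2:2])cc1.O=[S:1]=[O:5]`. The step drawn here, read from left to right, is a retro-hetero-Diels-Alder loss of sulfur dioxide from a sultine to a diene. C3-S1 and C2-O5 are the two bonds that break. C3-C9, C4-C2 and O5-S1 each rise to a double bond, and C9-C4 drops to a single bond.

The reactant is a six-membered ring that runs from S1 to C3, C9, C4, C2 and O5, and back to S1. It holds one sulfur, one oxygen and four carbons. S1 is bonded to C3 and to O5 and carries a further, unlabelled oxygen by a double bond. That oxygen stands on none of the changing bonds and stays on S1 in the product. C3, the ring carbon bonded to sulfur, bears one hydrogen and a benzene ring, and that benzene ring has a methyl ester at its para position. C9 and C4 are the two alkene carbons of the ring, each with one hydrogen. C2 is a methylene group between C4 and O5. The drawing fixes the configuration at two centres, C3 and S1. The benzene ring and its ester stand outside the bond changes.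

What comes out is sulfur dioxide and the open-chain diene `[CH2:2]=[CH:4]/[CH:9]=[CH:3]\c1ccc(C(=O)OC)cc1`. As drawn, the benzene ring and C4 stand cis across C3-C9, and C2 is now a terminal methylene group.

The geometries come from B3LYP-D3(BJ)/def2-SVP; the barriers, electronic energies in the gas phase, count from the reactant at its lowest located minimum. The path computed for this step runs through the exo saddle point. 31.1 kcal/mol at M06-2X/def2-TZVP, 31.7 kcal/mol at ωB97M-V/def2-TZVP: this step's barrier moves by +0.6 kcal/mol between the two. That move has a median of -0.1 kcal/mol in its class (82 steps computed alike) and runs from -0.9 kcal/mol to +0.4 kcal/mol in eight of ten: this step lies over the upper end of that span. A small median move, -0.1 kcal/mol: what counts on a next step of this class computed alike is the allowance, 0.8 kcal/mol around the barrier at M06-2X/def2-TZVP with the median added: it held in eight of ten or more of these steps. For this step too the sum came within the allowance: 31.0 kcal/mol, 0.7 kcal/mol from its barrier at ωB97M-V/def2-TZVP; the allowance is the longer of the span's two sides, so a step beyond the span's nearer end can still lie within the allowance; without the median added the miss is 0.6 kcal/mol; this step is itself among the 82 steps counted.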